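`C([CH:6]=[CH2:3])N(C(=O)CCc1ccccc1)c1[c:2]c(COCc2ccccc2)ccn1`

How far apart do C3 and C2 stand at the transition state of the step on our board? We write it out: `C([CH:6]=[CH2:3])N(C(=O)CCc1ccccc1)c1[c:2]c(COCc2ccccc2)ccn1>>[c:2]12[CH2:3][CH:6]CN(c2nccc1COCc1ccccc1)C(CCc1ccccc1)=O`. In kind, the step is an attack of an aryl radical on an allyl group that closes a six-membered ring.

Let us read the left side. C2 is a carbon of the pyridine ring and bears no hydrogen as drawn. It sits between the ring carbon that carries the amide nitrogen and the ring carbon that carries the benzyloxymethyl group. C3 is the terminal methylene of the allyl group, and its neighbour C6 is joined through a methylene to the amide nitrogen. On the right, C3-C2 is a new bond, C3-C6 becomes single, and C6 carries the unpaired electron.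

Two questions arise. How close are C2 and C3 at the saddle point, and how much has C3-C6 stretched there? The transition state shows a C3-C2 length of 2.34 Å at the saddle, beside C3-C6 of length 1.34 Å at the saddle point. For comparison, the double bond drawn on the left shows C3-C6 measuring 1.32 Å at the path's start, and the single bond drawn on the right shows a C3-C6 length of 1.49 Å in the path's last minimum. The new bond on the right shows C3-C2 at 1.51 Å at the path's end.

What does it cost to reach that transition state, and where does the step finish? The source of both geometries and energies is the neural network potential OrbMol v2. One note before any energy: gas-phase electronic energy is meant, measured from the path's first minimum. The calculation gives a 3.7 kcal/mol barrier. For the whole step, we have a -41.0 kcal/mol reaction energy from one end of the path to the other. A single starting conformer lies behind the barrier. The potential was trained to match ωB97M-V/def2-TZVPD.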